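Which bonds change in this step, and what can be said of its barrier?

Take the drawing first, and look at what sits on the reacting atoms. The step as drawn is `[BH3-:5][NH3+:6].C[Si](C)(C)C[C:7](C)=[O:4]>>[BH2:5][NH2:6].C[Si](C)(C)C[C@@H:7](C)[OH:4]`. The step drawn here, read from left to right, is a transfer of two hydrogens from an amine borane to a carbonyl group.

In the amine borane, B5 and N6 are joined by a single bond. B5 carries a formal negative charge and three hydrogens, H5 among them, and N6 carries a formal positive charge and three hydrogens, H6 among them. The other molecule is a ketone: C7 is double-bonded to O4 and carries a methyl group and a methylene group, and that methylene group is bonded to the silicon of a trimethylsilyl group. H6 passes from N6 to O4: H6-N6 breaks and H6-O4 forms. H5 passes from B5 to C7: B5-H5 breaks and H5-C7 forms. C7-O4 drops to a single bond. O4 ends as a hydroxyl group, and C7 ends as a stereocentre with one configuration drawn. B5 and N6 end with two hydrogens each and no formal charge.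

A solvent model enters by single points alone, on the geometries optimised in the gas phase; the zero of every barrier is the separated molecules; one level serves throughout, B3LYP-D3(BJ)/def2-SVP, and the energies are electronic. From the gas phase to a conductor-like polarizable continuum model of toluene this step's barrier goes from 2.6 kcal/mol to 8.9 kcal/mol, a shift of +6.3 kcal/mol with the change of medium. Looking at all 62 counted steps of this class, the shift of the barrier has +5.3 kcal/mol as its median and +4.6 kcal/mol to +5.9 kcal/mol as the span of eight in ten; this step is one of the counted; it lies above that span. Turning to a further step of this class, to get the barrier in the conductor-like model of toluene, add 5.3 kcal/mol to the one in the gas phase; the margin that goes with the estimate is 0.7 kcal/mol (so far does the span reach from its median); the margin speaks of the shift alone and leaves open whether the continuum model is right. With this step's own numbers the rule reads 2.6 kcal/mol plus 5.3 kcal/mol, or 7.9 kcal/mol, beside 8.9 kcal/mol computed in the conductor-like model of toluene, so that 1.0 kcal/mol lies between the two, outside the margin; the barrier in the gas phase, left as it is, lies 6.3 kcal/mol from the value computed in the conductor-like model of toluene.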